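Question: how high is the barrier for the addition of `[CH:9]#[N+:6][CH2-:5]` to `C/[CH:8]=[CH:1]/C`, and how does the number depend on the level at which the energy is evaluated?

Answer. Two new bonds are needed: C9-C8 forms between the terminal carbon of the three-atom unit and one alkene carbon, and C5-C1 forms between the methylene end and the other alkene carbon. Within the alkene, C8-C1 drops to a single bond, and within the three-atom unit, C9-N6 drops from a triple to a double bond. The labelled equation is `[CH:9]#[N+:6][CH2-:5].C/[CH:8]=[CH:1]/C>>C[C@@H:8]1[CH:9]=[N:6][CH2:5][C@H:1]1C`. In the reactant `[CH:9]#[N+:6][CH2-:5]`, C9, N6 and C5 stand in a row, with the formal positive charge on N6 and the formal negative charge on C5. In `C/[CH:8]=[CH:1]/C`, C8 and C1 each carry one methyl group and one hydrogen. The product `C[C@@H:8]1[CH:9]=[N:6][CH2:5][C@H:1]1C` is a five-membered ring made of C8, C9, N6, C5 and C1, with the two methyl groups on neighbouring ring carbons.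

The saddle point and the minima on both sides were optimised at B3LYP-D3(BJ)/def2-SVP; every other level is a single point on those structures. How high is the climb at the geometry's own level? What does each of the other two levels make of it, and what of the energy of reaction?

As to the convention, what follows is electronic energy at B3LYP-D3(BJ)/def2-SVP in the gas phase wherever nothing else is named, with each barrier counted from the separated molecules. At the geometry's own level the calculation finds a barrier of 7.9 kcal/mol in electronic energy above the separated molecules at B3LYP-D3(BJ)/def2-SVP in the gas phase. Across the step it yields a reaction energy in electronic energy between the separate, relaxed molecules of the two sides at B3LYP-D3(BJ)/def2-SVP in the gas phase that comes to -68.7 kcal/mol.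

Next comes the single point that keeps the basis set of the geometry, with a barrier of 10.2 kcal/mol in electronic energy above the separated molecules at ωB97X-D/def2-SVP//B3LYP-D3(BJ)/def2-SVP in the gas phase. For the shift, set against B3LYP-D3(BJ)/def2-SVP, ωB97X-D/def2-SVP//B3LYP-D3(BJ)/def2-SVP raises the barrier, counted from the separated molecules, by 2.3 kcal/mol, both in electronic energy in the gas phase. The same single points lead to a reaction energy in electronic energy between the separate, relaxed molecules of the two sides at ωB97X-D/def2-SVP//B3LYP-D3(BJ)/def2-SVP in the gas phase that comes to -77.8 kcal/mol.

The remaining level has a barrier of 10.8 kcal/mol in electronic energy above the separated molecules at M06-2X/def2-TZVP//B3LYP-D3(BJ)/def2-SVP in the gas phase. Here, set against B3LYP-D3(BJ)/def2-SVP, M06-2X/def2-TZVP//B3LYP-D3(BJ)/def2-SVP raises the barrier, counted from the separated molecules, by 2.8 kcal/mol, both in electronic energy in the gas phase. For the whole step the computed result is a reaction energy in electronic energy between the separate, relaxed molecules of the two sides at M06-2X/def2-TZVP//B3LYP-D3(BJ)/def2-SVP in the gas phase that comes to -71.4 kcal/mol.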